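The first thought on seeing `C/[N:8]=[C:7](\C(F)(F)F)[O:4][c:1]1ccc([N+](=O)[O-])cc1>>C[N:8]([C:7](C(F)(F)F)=[O:4])[c:1]1ccc([N+](=O)[O-])cc1` would be that the ring has moved from oxygen to nitrogen. The step drawn here, read from left to right, is a Chapman rearrangement.

The drawings alone settle the connectivity. In the reactant, the ring carbon C1 is bound to O4, O4 is bound to C7, and C7 is joined by a double bond to N8, which carries a methyl group. C7 also bears the trifluoromethyl group, and a nitro group stands para to C1 on the six-membered ring. In the product, C1 is bound to N8, which keeps its methyl group, and C7 is a carbonyl carbon with a double bond to O4. C1-N8 forms and C1-O4 breaks. O4-C7 rises to a double bond and C7-N8 drops to a single bond. Three questions remain open from these drawings: how long the two changing bonds are at the transition state, what that transition state looks like, and how high the barrier stands.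

The forecaster reasoned that N8 should attack C1 as the bond to O4 gives way. The forecaster pictured a closed arrangement of N8, C7, O4 and C1 at the transition state. It reasoned that this arrangement should force bond making and bond breaking to occur together. The forecaster expected the two partial bonds to be of similar length, with the forming C1-N8 slightly longer than the breaking C1-O4. It expected a central position along the path.

The barrier called for a weighing of the substituents. The forecaster reasoned that the para nitro group should stabilise negative charge on the ring. It reasoned that this group should also make a departing aryloxide a good leaving group, which was a mistake: no aryloxide departs, since it is the imidate oxygen O4 that leaves the ring. On the forecaster's reasoning, both effects should lower the barrier. It reasoned that the trifluoromethyl group on C7 should make N8 a weaker nucleophile. The forecaster concluded that this weakened nucleophile and the closed geometry should work against the nitro group's help.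

The calculation now takes up the same questions, beginning with the saddle point, which has a single imaginary frequency of 595i cm-1. As for the course of the reaction, the path runs in one stage.

The bond that must break starts with C1-O4 at 1.38 Å at the reactant end of the path. The optimised saddle point has C1-O4 at 1.69 Å at the transition state, and the forecast of 1.90 Å for C1-O4 came out 0.21 Å too long. The bond that must form ends with C1-N8 at 1.43 Å at the product end of the path. In the computed saddle point the same pair of atoms stands with C1-N8 at 1.82 Å at the transition state, and the forecast of 2.00 Å for C1-N8 came out 0.18 Å too long.

Lengths alone leave open how far each bond has changed, and for that question charges are IAO charges and bond orders are Wiberg bond orders in the IAO basis, at B3LYP-D3(BJ)/def2-SVP. The saddle point carries a C1-N8 bond order of 0.51 at the transition state and a C1-O4 bond order of 0.58. For the links from C7 to O4 and N8, the computed structure has an O4-C7 bond order of 1.28 and a C7-N8 bond order of 1.59.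

The charges on the two atoms that exchange the ring can be set side by side along the path. The calculation assigns N8 with a charge of -0.29 e at the reactant end of the path and N8 with a charge of -0.20 e at the transition state. For the oxygen, the values are O4 with a charge of -0.29 e at the reactant end of the path and O4 with a charge of -0.36 e at the transition state.

The motion across the saddle point involves both changing bonds: of the stretching of the two forming and breaking bonds in the imaginary mode, C1-N8 makes up 46%, and of the stretching of the two forming and breaking bonds in the imaginary mode, C1-O4 makes up 54%.

Expressed as progress, C1-N8 stands at 49% of its change in bond order at the transition state, and C1-O4 stands at 42% of its change in bond order. The two forming and breaking bonds have made 46% of their change in bond order on average. The blind forecast that the transition state would be central holds: the transition state is central.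

The energies of the step remain. Energies are given in electronic energy at ωB97M-V/def2-TZVP//B3LYP-D3(BJ)/def2-SVP in the gas phase, unless something else is named, and a barrier is counted from the minimum at the reactant end of the path. The overall balance of the step is a -18.2 kcal/mol reaction energy in electronic energy between the minima at the two ends of the path at ωB97M-V/def2-TZVP//B3LYP-D3(BJ)/def2-SVP in the gas phase. The climb to the saddle point is a barrier in electronic energy above the minimum at the reactant end of the path at ωB97M-V/def2-TZVP//B3LYP-D3(BJ)/def2-SVP in the gas phase that comes to 40.6 kcal/mol. The blind forecast of 34.0 kcal/mol for the barrier in electronic energy above the minimum at the reactant end of the path at ωB97M-V/def2-TZVP//B3LYP-D3(BJ)/def2-SVP in the gas phase came out 6.6 kcal/mol too low.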